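We begin with what the drawing gives us: `[OH+]=C([CH:2]=[CH2:9])/[C:4](F)=[CH:3]/F>>OC1=[C:4](F)[C@@H:3](F)[CH2:9][CH+:2]1`. On the left, a central carbon carries an oxygen with a formal positive charge and a hydrogen. On one side of that carbon stands a vinyl group, with C2 attached and the methylene carbon C9 at its end. On the other side stands C4, which bears a fluorine and is double-bonded to C3, and C3 bears a fluorine and a hydrogen. On the right we draw a five-membered ring with a hydroxyl group on it and a formal positive charge on one ring carbon. Reading across, C9 and C3 meet, and C9-C3 is the new bond. C9-C2 drops to a single bond, and C4-C3 drops to a single bond; the central carbon's bond to oxygen also drops to a single bond, and its bond to C4 rises to a double bond. The formal positive charge now stands on C2.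

As drawn, from left to right, this step is a Nazarov cyclisation.

How high is the barrier, and which number do we mean by that word? From which point do we count it? Does it move when we keep the geometries and change the level? And what happens in a continuum medium?

We need a convention on the board: barriers are counted from the reactant at its lowest located minimum; unless something else is named they are given in electronic energy, in the gas phase, at ωB97M-V/def2-TZVP//B3LYP-D3(BJ)/def2-SVP. The climb to the saddle point comes out as an 18.8 kcal/mol barrier in electronic energy above the reactant at its lowest located minimum at ωB97M-V/def2-TZVP//B3LYP-D3(BJ)/def2-SVP in the gas phase. The minimum at the reactant end of the path is a starting point of its own, and from there the calculation gives a 16.4 kcal/mol barrier in electronic energy above the minimum at the reactant end of the path at ωB97M-V/def2-TZVP//B3LYP-D3(BJ)/def2-SVP in the gas phase.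

Now we hold the geometries still and go through the levels. In electronic energy in the gas phase, the change from B3LYP-D3(BJ)/def2-SVP to M06-2X/def2-TZVP//B3LYP-D3(BJ)/def2-SVP moves the barrier, counted from the reactant at its lowest located minimum, by 0.7 kcal/mol, which counts as about the same. Next on the board, in electronic energy in the gas phase, the change from B3LYP-D3(BJ)/def2-SVP to PBE0-D3(BJ)/def2-SVP//B3LYP-D3(BJ)/def2-SVP lowers the barrier, counted from the reactant at its lowest located minimum, by 2.3 kcal/mol. Then, in electronic energy in the gas phase, the change from B3LYP-D3(BJ)/def2-SVP to ωB97X-D/def2-TZVP//B3LYP-D3(BJ)/def2-SVP lowers the barrier, counted from the reactant at its lowest located minimum, by 1.3 kcal/mol. Side by side, the barrier in electronic energy above the reactant at its lowest located minimum in the gas phase, always with the saddle point and the minima on both sides as optimised at B3LYP-D3(BJ)/def2-SVP, comes to 20.4 kcal/mol at B3LYP-D3(BJ)/def2-SVP, 19.7 kcal/mol at M06-2X/def2-TZVP, 18.1 kcal/mol at PBE0-D3(BJ)/def2-SVP, 19.1 kcal/mol at ωB97X-D/def2-TZVP and 18.8 kcal/mol at ωB97M-V/def2-TZVP.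

The medium comes last, with two solvents and two continuum treatments of each. We take one solvent and its pair. Going from the gas phase to a conductor-like polarizable continuum model of toluene at B3LYP-D3(BJ)/def2-SVP, in electronic energy, lowers the barrier, counted from the reactant at its lowest located minimum, by 1.4 kcal/mol. Then, going from the gas phase to the SMD (solvation model based on density) continuum model of toluene at B3LYP-D3(BJ)/def2-SVP, in electronic energy, lowers the barrier, counted from the reactant at its lowest located minimum, by 2.3 kcal/mol. We repeat the pair for the other solvent. Going from the gas phase to a conductor-like polarizable continuum model of acetonitrile at B3LYP-D3(BJ)/def2-SVP, in electronic energy, lowers the barrier, counted from the reactant at its lowest located minimum, by 2.4 kcal/mol. Then, going from the gas phase to the SMD (solvation model based on density) continuum model of acetonitrile at B3LYP-D3(BJ)/def2-SVP, in electronic energy, lowers the barrier, counted from the reactant at its lowest located minimum, by 3.6 kcal/mol.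

Where does the step lead? This step has a reaction energy in electronic energy between the minima at the two ends of the path at ωB97M-V/def2-TZVP//B3LYP-D3(BJ)/def2-SVP in the gas phase that comes to -5.4 kcal/mol. It also has a reaction energy in electronic energy between the minima at the two ends of the path at B3LYP-D3(BJ)/def2-SVP in the gas phase that comes to -1.8 kcal/mol.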